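`F[C:8]1=[CH:3][CH:7]=[CH:9][C@H:5]1[SiH3:1]>>F[C:8]1([SiH3:1])[CH:3]=[CH:7][CH:9]=[CH:5]1`

`CCC(=O)[C:8]1=[CH:3][CH:7]=[CH:9][C@H:5]1[SiH3:1]>>CCC(=O)[C:8]1([SiH3:1])[CH:3]=[CH:7][CH:9]=[CH:5]1`

Taken from left to right as drawn, the one reaction is a [1,5]-sigmatropic shift of a silyl group around a cyclopentadiene ring and so is the other.

One group separates the two drawings: the fluoro member carries a fluorine atom on C8, and the propanoyl member carries a propanoyl group there, joined to C8 through its carbonyl carbon. On the left-hand side of each reaction stands a cyclopentadiene ring with a silyl group on C5, the ring carbon that also holds a hydrogen and has only single bonds. C8 is a ring neighbour of C5. On the right-hand side stands a cyclopentadiene ring with the silyl group on C8, which now has four single bonds: to C3, to C5, to Si1 and to the changed group. C5 is now a double-bond carbon with its hydrogen. The bond changes are told once, for both members. Si1-C8 forms and Si1-C5 breaks. C3-C7 rises to a double bond and C5-C9 rises to a double bond, while C8-C3 drops to a single bond and C7-C9 drops to a single bond. The changed group stands directly on C8, an atom whose bonds change, on both sides of both reactions: on the left it is next to C5, which carries the silyl group, and on the right it shares C8 with the silyl group.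

Structures are not part of the comparison: reactants and products are the gas-phase ones in both media; the level B3LYP-D3(BJ)/def2-SVP and electronic energy are common to the four reaction energies; lower means more negative or less positive, and a lower member is named only where the two differ by more than 1.0 kcal/mol; for both members the reaction energy is taken between the reactant and the product, each at its lowest located minimum, right-hand side less left-hand side.

For the reaction energy in the gas phase the calculation returns 9.3 kcal/mol for the fluoro member and 6.5 kcal/mol for the propanoyl member, so that the propanoyl member lies 2.8 kcal/mol lower.

Taken in a conductor-like polarizable continuum model of toluene, the reaction energy is 9.2 kcal/mol in the fluoro member's case and 6.7 kcal/mol in the propanoyl member's: the propanoyl member is lower in reaction energy by 2.5 kcal/mol.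

On paper, the propanoyl member's reaction forwards and the fluoro member's backwards add up to an exchange, whose energy is the propanoyl member's reaction energy less the fluoro member's.

From the gas phase to the conductor-like model of toluene, -0.1 kcal/mol is the shift of the fluoro member's reaction energy and +0.2 kcal/mol that of the propanoyl member's; the difference was -2.8 kcal/mol and becomes -2.5 kcal/mol: a change of 0.3 kcal/mol.

The count for this class covers 127 pairs built from 106 reactions: by size, reaction energies shift by 0.1 kcal/mol in the median and differences change by 0.2 kcal/mol; eight in ten differences change by no more than 0.3 kcal/mol; 108 pairs can be ranked in the gas phase, and in the conductor-like model of toluene the ranking is unchanged in 105, reversed in none and lost, as too close, in 3; this pair was itself counted.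

For a pair of the class that was not counted, take the difference in the conductor-like model of toluene to be its value in the gas phase: within 0.3 kcal/mol of that value eight times out of ten; the lower member stays the lower in 105 of 108 pairs that can be ranked; in this class one reaction energy alone shifts no more than a difference changes: 0.1 kcal/mol against 0.2 kcal/mol in the median; agreement between the two settings is counted; the accuracy of the continuum model is a separate matter.

The rule, applied to this pair, misses by 0.3 kcal/mol, within the 0.3 kcal/mol allowed; the ranking is the same both times: the propanoyl member lies lower in the gas phase and in the conductor-like model of toluene.

How often such an estimate holds was counted on some computed cases of the class; for further cases it may hold less often.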